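Start with what is on the page. The two starting materials are `CC(=O)N(C)[C:9]1=[C:8](C)[CH2:4]C[CH2:3]1` and `COc1ccc([C:9]2=[C:8](C)[CH2:4]C[CH2:3]2)cc1`. Each is a five-membered carbon ring with one double bond. In both, C8 carries a methyl group and C9 carries the group that was swapped: acetyl(methyl)amino in one, 4-methoxyphenyl in the other. Everything else is identical. The step as drawn for the acetyl(methyl)amino member is `CC(=O)N(C)[C:9]1=[C:8](C)[CH2:4]C[CH2:3]1>>CC(=O)N(C)[C:9]1=[CH:3]C[CH:4]=[C:8]1C.[H][H]`. H4 leaves C4 and H3 leaves C3, while C9 holds no hydrogen of its own. C3 is bonded directly to C9, and C4 is bonded to C8. So C9, the carbon that bears the swapped group, stands next to C3, a carbon that gives up a hydrogen. H4-C4 and C3-H3 break and H4-H3 forms. C9-C3 and C4-C8 each rise to a double bond, and C8-C9 drops to a single bond.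

The forecaster reasoned that hydrogen would leave with some hydride-like character. It reasoned that the carbons between C9 and C4 would turn electron-poor in the transition state. It argued that a nitrogen lone pair placed directly on C9 would ease that shortage better than a methoxy oxygen on the far side of a benzene ring. It expected the carbonyl to draw on that lone pair, and it expected this to keep the margin limited. The forecaster expected the acetyl(methyl)amino member to have the lower barrier.

Unless the sentence names something else, read every energy as electronic energy at ωB97M-V/def2-TZVP on geometries from B3LYP-D3(BJ)/def2-SVP in the gas phase and every barrier as measured from the reactant at its lowest located minimum. For the barriers themselves, the blind forecast that the acetyl(methyl)amino member would have the lower barrier does not hold: the barrier in electronic energy above the reactant at its lowest located minimum at ωB97M-V/def2-TZVP//B3LYP-D3(BJ)/def2-SVP in the gas phase for the 4-methoxyphenyl member, 64.6 kcal/mol, is lower than that for the acetyl(methyl)amino member, 65.9 kcal/mol. Across the pair in the calculation, the barrier in electronic energy above the reactant at its lowest located minimum at ωB97M-V/def2-TZVP//B3LYP-D3(BJ)/def2-SVP in the gas phase of the acetyl(methyl)amino member lies 1.3 kcal/mol above that of the 4-methoxyphenyl member. As for the size of that gap, the blind forecast of 2.0 kcal/mol for the gap by which the acetyl(methyl)amino member would lie below the other, both barriers taken in electronic energy above the reactant at its lowest located minimum at ωB97M-V/def2-TZVP//B3LYP-D3(BJ)/def2-SVP in the gas phase, came out 3.3 kcal/mol too large.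

Now the transition states, one bond at a time. H3 sits on C3, the carbon beside C9, and H4 sits on C4, so the two breaking bonds are the ones to ask about. H4-C4 at the transition state of the acetyl(methyl)amino member, 1.58 Å, and C3-H3, 1.58 Å, are about the same. For the other member, H4-C4 at the transition state of the 4-methoxyphenyl member, 1.59 Å, and C3-H3, 1.57 Å, are about the same. How far each bond has come is the next question. By bond order is meant the Wiberg bond order in the IAO basis, at B3LYP-D3(BJ)/def2-SVP. At the transition state of the acetyl(methyl)amino member, H4-C4 and C3-H3 are about equally far along. At the transition state of the 4-methoxyphenyl member, H4-C4 and C3-H3 are about equally far along. The transition state is central in both members. Set side by side, the two members are about the same in the H4-H3 distance, the H4-C4 distance, the C3-H3 distance, the mean share of their change in bond order that the three forming and breaking bonds have made and the synchronicity, all at the transition state.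

Then the end of the step. The acetyl(methyl)amino member ends as `CC(=O)N(C)C1=CCC=C1C` and the 4-methoxyphenyl member as `COc1ccc(C2=CCC=C2C)cc1`, each beside a hydrogen molecule. The reaction energy in electronic energy between the separate, relaxed molecules of the two sides at ωB97M-V/def2-TZVP//B3LYP-D3(BJ)/def2-SVP in the gas phase for the 4-methoxyphenyl member, 33.1 kcal/mol, and that for the acetyl(methyl)amino member, 34.0 kcal/mol, are about the same. One last look at the barriers, this time with the functional used for the geometries: the barrier in electronic energy above the reactant at its lowest located minimum at B3LYP-D3(BJ)/def2-SVP in the gas phase for the acetyl(methyl)amino member, 62.0 kcal/mol, is higher than that for the 4-methoxyphenyl member, 60.9 kcal/mol.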